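Which bonds have to be made and broken here? You read them off the reaction as drawn: `C[N+:7](=[CH2:6])[N-:9]C(=O)C(F)(F)F.CCOC(=O)[C:1]#[CH:3]>>CCOC(=O)[C:1]1=[CH:3][N:9](C(=O)C(F)(F)F)[N:7](C)[CH2:6]1`. C6-C1 is a new bond, and N9-C3 is the other new bond. C6-N7 drops to a single bond. C1-C3 is triple in the alkyne and double in the product. Now look at what each atom carries. C1 holds the ester group and C3 its hydrogen. N7 bears the methyl group and the positive formal charge, and N9 bears the negative charge and the carbonyl group with the trifluoromethyl group on it. Count round the product: C1, C3, N9, N7 and C6 make a five-membered ring.

As drawn, from left to right, this step is a 1,3-dipolar cycloaddition of an azomethine imine to an alkyne.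

Where do the structures come from? The saddle point and the minima on both sides were optimised at B3LYP-D3(BJ)/def2-SVP, and every other level you meet today is a single point on those structures. That leaves two open questions. How high is the barrier at the geometry's own level? And how far does the number differ from level to level? For the energies ahead, unless the sentence names something else, read every energy as electronic energy at B3LYP-D3(BJ)/def2-SVP in the gas phase and every barrier as measured from the separated molecules.

Begin at home: the calculation arrives at a barrier that comes to 2.2 kcal/mol above the separated molecules, in electronic energy at B3LYP-D3(BJ)/def2-SVP in the gas phase. Now take the other levels one after another, starting with the smallest basis set in the series. Here you find a barrier that comes to 9.4 kcal/mol above the separated molecules, in electronic energy at B3LYP/6-31G(d)//B3LYP-D3(BJ)/def2-SVP in the gas phase. Stay with that basis set and take the next level, which carries a barrier that comes to 1.6 kcal/mol above the separated molecules, in electronic energy at B3LYP-D3(BJ)/6-31G(d)//B3LYP-D3(BJ)/def2-SVP in the gas phase. Counted from the complex instead, the same saddle point has a barrier that comes to 10.4 kcal/mol above the complex of the two partners, in electronic energy at B3LYP-D3(BJ)/6-31G(d)//B3LYP-D3(BJ)/def2-SVP in the gas phase. One caution: in a basis of this size each partner borrows the other's basis functions once the two are close, which lowers the complex and the transition state by a few kcal/mol against the separated molecules (basis-set superposition).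

What about the next basis set? On that one, you get a barrier that comes to 6.4 kcal/mol above the separated molecules, in electronic energy at B3LYP-D3(BJ)/def2-TZVP//B3LYP-D3(BJ)/def2-SVP in the gas phase. Two levels remain, each with a functional of its own. The first of them brings a barrier that comes to 5.2 kcal/mol above the separated molecules, in electronic energy at ωB97X-D/def2-SVP//B3LYP-D3(BJ)/def2-SVP in the gas phase. The other brings a barrier that comes to 8.5 kcal/mol above the separated molecules, in electronic energy at M06-2X/def2-TZVP//B3LYP-D3(BJ)/def2-SVP in the gas phase.

Now the reaction energies, taken in the same order. At home you have a reaction energy that comes to -69.2 kcal/mol between the separate, relaxed molecules of the two sides, in electronic energy at B3LYP-D3(BJ)/def2-SVP in the gas phase. The first single point gives a reaction energy that comes to -61.9 kcal/mol between the separate, relaxed molecules of the two sides, in electronic energy at B3LYP/6-31G(d)//B3LYP-D3(BJ)/def2-SVP in the gas phase, and the next one gives a reaction energy that comes to -69.2 kcal/mol between the separate, relaxed molecules of the two sides, in electronic energy at B3LYP-D3(BJ)/6-31G(d)//B3LYP-D3(BJ)/def2-SVP in the gas phase. On the next basis set stands a reaction energy that comes to -60.3 kcal/mol between the separate, relaxed molecules of the two sides, in electronic energy at B3LYP-D3(BJ)/def2-TZVP//B3LYP-D3(BJ)/def2-SVP in the gas phase. The remaining two levels bring a reaction energy that comes to -74.4 kcal/mol between the separate, relaxed molecules of the two sides, in electronic energy at ωB97X-D/def2-SVP//B3LYP-D3(BJ)/def2-SVP in the gas phase and a reaction energy that comes to -63.9 kcal/mol between the separate, relaxed molecules of the two sides, in electronic energy at M06-2X/def2-TZVP//B3LYP-D3(BJ)/def2-SVP in the gas phase.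

So how far does each barrier lie from the home value? Go back to the start of the list and hold each level against the geometry's own. For the opening single point, from B3LYP-D3(BJ)/def2-SVP to B3LYP/6-31G(d)//B3LYP-D3(BJ)/def2-SVP the barrier, counted from the separated molecules, rises by 7.2 kcal/mol; both barriers are in electronic energy in the gas phase. Next in line, from B3LYP-D3(BJ)/def2-SVP to B3LYP-D3(BJ)/6-31G(d)//B3LYP-D3(BJ)/def2-SVP the barrier, counted from the separated molecules, moves by 0.6 kcal/mol: the two values count as about the same; both barriers are in electronic energy in the gas phase. Take the next basis set: from B3LYP-D3(BJ)/def2-SVP to B3LYP-D3(BJ)/def2-TZVP//B3LYP-D3(BJ)/def2-SVP the barrier, counted from the separated molecules, rises by 4.2 kcal/mol; both barriers are in electronic energy in the gas phase. Now the level that keeps the original basis set: from B3LYP-D3(BJ)/def2-SVP to ωB97X-D/def2-SVP//B3LYP-D3(BJ)/def2-SVP the barrier, counted from the separated molecules, rises by 3.0 kcal/mol; both barriers are in electronic energy in the gas phase. The list closes with the remaining level: from B3LYP-D3(BJ)/def2-SVP to M06-2X/def2-TZVP//B3LYP-D3(BJ)/def2-SVP the barrier, counted from the separated molecules, rises by 6.3 kcal/mol; both barriers are in electronic energy in the gas phase.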